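The bonds that have to be made and broken in `C[c:6]1[n:9][n:7][n:8](-c2ccc(Cl)cc2)[n:2]1>>C[C:6]#[N+:2][N-:8]c1ccc(Cl)cc1.[N:9]#[N:7]` can be read from the labels. Two bonds break, C6-N9 and N8-N7. The step makes no link between atoms that were apart in the reactant. The reactant `C[c:6]1[n:9][n:7][n:8](-c2ccc(Cl)cc2)[n:2]1` is a five-membered tetrazole ring of one carbon and four nitrogens. Going round it, the atoms run C6, N9, N7, N8, N2 and back to C6. C6 carries the methyl group and N8 carries the para-chlorophenyl group. The two bonds that break share no atom, and N7-N9 lies between them in the ring. Cutting C6-N9 and N8-N7 therefore divides the ring into two fragments.

One fragment holds N9 and N7, which were neighbours in the ring. They leave as dinitrogen, `[N:9]#[N:7]`, where N7-N9 is drawn as a triple bond. The other fragment holds C6, N2 and N8 in an open chain, with the methyl group still on C6 and the aryl group still on N8: `C[C:6]#[N+:2][N-:8]c1ccc(Cl)cc1`. In that chain C6-N2 is drawn as a triple bond, N2 bears a formal positive charge and N8 a formal negative charge. The product as drawn is thus a nitrile imine, a neutral molecule with separated formal charges, while the reactant as drawn has no formal charges at all. So one ring gives two molecules, and the drawings settle which atoms end up in each. The drawings say nothing on the height of the barrier that separates the ring from the fragments, and that height is the question put to the calculation.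

Energies are electronic, at B3LYP-D3(BJ)/def2-SVP; the barrier is counted from the minimum at the reactant end of the path; each number in a solvent rests on single points at the gas-phase geometries and is set against the gas phase; 0.5 kcal/mol or less counts as about the same. The calculation finds a barrier of 38.7 kcal/mol in the gas phase for this fragmentation. N2 is bonded to C6 and to N8 at both ends of the step. The conductor-like model raises the barrier by 0.7 kcal/mol in acetonitrile and raises it by 0.5 kcal/mol in toluene: the second counts as about the same as in the gas phase. SMD raises the barrier by 1.5 kcal/mol in acetonitrile and raises it by 1.2 kcal/mol in toluene. The two continuum models part most for acetonitrile: SMD gives a barrier 0.8 kcal/mol higher than the conductor-like model. By charge is meant the IAO charge. The labelled atoms are the ring atoms C6, N9, N7, N8 and N2 of the drawn reactant: C6-N9 and N8-N7 break, and C6-N2 and N7-N9 end as the triple bonds drawn in the products. Signs aside, the labelled atoms bear 0.49 e less charge at the transition state than at the reactant end of the path. Of every 100 steps computed alike whose labelled atoms bear over 0.10 e less charge, signs aside, at the transition state, acetonitrile in the conductor-like model lowers the barrier in 31, leaves it about the same in 36 and raises it in 33: this step is one of the 33 with the higher barrier; in SMD acetonitrile raises this step's barrier.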